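Start with what hangs on the two carbons that do the work. In the reactant `C[C:6](O)([OH:8])[C@H:4](C)[C:5]#N`, C6 carries a methyl group and two hydroxyl groups, one of which holds O8. Its neighbour C4 carries a methyl group, a hydrogen and the cyano group, whose carbon is C5. In the product `C[C@@:6](O)([C:5]#N)[C@@H:4](C)[OH:8]`, the cyano group sits on C6 and O8 sits on C4. So the two groups trade places across the link between C4 and C6. Two bonds break, C4-C5 and C6-O8. Two bonds form, C6-C5 and C4-O8. The reacting atoms C4, C5, C6 and O8 make up a ring of four atoms at the transition state. The second hydroxyl group on C6 and both methyl groups keep their places in the drawing.

What would one expect from the structures alone? The forecaster reasoned that a swap of this kind is costly because two bonds must stretch while the new ones give back little as yet. It thought that the remaining hydroxyl group on C6 should ease the departure of O8 by steadying positive charge on that carbon. The forecaster therefore expected C6-O8 to give way before C4-C5. The cyano group would then slide over to C6 and O8 would close onto C4 in a second phase, so the forecaster pictured a profile in two stages through one saddle. The forecaster judged that the product should be somewhat more stable than the reactant, and it concluded that the transition state should sit near the middle. The barrier was expected to be high for a neutral shift with no catalyst.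

Now to the computed path. For the energies, the level is B3LYP-D3(BJ)/def2-SVP in the gas phase and the energies are given in electronic energy, unless something else is named; a barrier is counted from the minimum at the reactant end of the path. For the bonds, bond orders are Wiberg bond orders in the IAO basis.

The place to look is the top of the hill, where all four changing bonds can be checked at once: at 39% of the stretch of the path in which the bonds change the electronic energy at B3LYP-D3(BJ)/def2-SVP in the gas phase is 92.9 kcal/mol above the minimum at the reactant end of the path, with C6-C5 at 2.60 Å (bond order 0.04), C4-O8 at 1.71 Å (0.58), C4-C5 at 2.42 Å (0.19), C6-O8 at 1.81 Å (0.44). The climb to that point comes out as a barrier of 92.9 kcal/mol in electronic energy above the minimum at the reactant end of the path at B3LYP-D3(BJ)/def2-SVP in the gas phase. A second level on the same geometries yields a barrier of 90.3 kcal/mol in electronic energy above the minimum at the reactant end of the path at ωB97M-V/def2-TZVP//B3LYP-D3(BJ)/def2-SVP in the gas phase. On the height of the hill, the blind forecast of 48.0 kcal/mol for the barrier in electronic energy above the minimum at the reactant end of the path at B3LYP-D3(BJ)/def2-SVP in the gas phase was 44.9 kcal/mol too low. The blind forecast that the transition state would be central holds: judged by how far the bond changes have come, the transition state is central.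

Which bonds move when? The calculation finds that along the path C4-C5 changes before C6-C5. The same is found for the oxygen that leaves C6: along the path C6-O8 changes before C6-C5. As to the two breaking bonds, the blind forecast that C6-O8 would change before C4-C5 along the path has the numbers leaning against it: at the transition state they put C4-C5 ahead, though not by enough on every measure for a firm call.

What remains to check is where the cyano carbon and O8 have settled at the far end of the stretch. There, at 100% of the stretch of the path in which the bonds change the electronic energy at B3LYP-D3(BJ)/def2-SVP in the gas phase is 42.1 kcal/mol above the minimum at the reactant end of the path, with C6-C5 at 1.74 Å (bond order 0.82), C4-O8 at 1.41 Å (0.97), C4-C5 at 2.56 Å (0.01), C6-O8 at 2.39 Å (0.04). Regarding the profile as a whole, the blind forecast that the path would run in two stages does not hold: along the path the bonds change in one stage.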